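Note to self, on one step and the several numbers that can all be called its barrier: `C1CC([C@@H:6]2[CH:7]=[N:4][CH2:1]2)C1>>C1CC(/[CH:6]=[CH:7]/[N:4]=[CH2:1])C1`.

C6-C1 breaks. C6-C7 rises to a double bond, N4-C1 rises to a double bond, and C7-N4 drops to a single bond. No pair of atoms that starts apart ends up bonded, so the list is one broken bond plus three changes of order. The reactant holds a four-membered ring with one nitrogen in it, and a cyclobutyl group hangs on that ring. On the right-hand side the nitrogen ring is gone and an open chain stands in its place. The cyclobutyl group stays on C6 at one end of the chain, and C1 is the methylene at the other end.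

The step drawn here, read from left to right, is a four-electron ring opening of a 1-azetine.

Open points for these notes: how high is the saddle point above the start, what happens to that figure when only the energy method changes, and where does the step end up?

Convention before any energy: what follows is electronic energy at ωB97M-V/def2-TZVP on geometries from B3LYP-D3(BJ)/def2-SVP in the gas phase wherever nothing else is named, with each barrier counted from the reactant at its lowest located minimum. On that footing, opening the ring costs a 35.3 kcal/mol barrier in electronic energy above the reactant at its lowest located minimum at ωB97M-V/def2-TZVP//B3LYP-D3(BJ)/def2-SVP in the gas phase.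

What does swapping the energy method do to the figure? Keeping the structures of the saddle point and of the minima on both sides as B3LYP-D3(BJ)/def2-SVP gave them, the barrier in electronic energy above the reactant at its lowest located minimum in the gas phase is 32.4 kcal/mol at B3LYP-D3(BJ)/def2-SVP, 32.9 kcal/mol at B3LYP-D3(BJ)/6-31G(d), 35.0 kcal/mol at M06-2X/6-311+G(d,p), 35.4 kcal/mol at PBE0-D3(BJ)/def2-SVP and 35.3 kcal/mol at ωB97M-V/def2-TZVP.

Now the shifts, one at a time, with the level that made the geometries as the reference. First, set against B3LYP-D3(BJ)/def2-SVP, B3LYP-D3(BJ)/6-31G(d)//B3LYP-D3(BJ)/def2-SVP moves the barrier, counted from the reactant at its lowest located minimum, by 0.4 kcal/mol, which counts as about the same, both in electronic energy in the gas phase. Next, set against B3LYP-D3(BJ)/def2-SVP, M06-2X/6-311+G(d,p)//B3LYP-D3(BJ)/def2-SVP raises the barrier, counted from the reactant at its lowest located minimum, by 2.6 kcal/mol, both in electronic energy in the gas phase. Then, set against B3LYP-D3(BJ)/def2-SVP, PBE0-D3(BJ)/def2-SVP//B3LYP-D3(BJ)/def2-SVP raises the barrier, counted from the reactant at its lowest located minimum, by 3.0 kcal/mol, both in electronic energy in the gas phase.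

That leaves the far end of the path, the open chain drawn on the right, set against the ring on the left.

The step shows a -7.7 kcal/mol reaction energy in electronic energy between the minima at the two ends of the path at B3LYP-D3(BJ)/def2-SVP in the gas phase.

The path shows a -3.3 kcal/mol reaction energy in electronic energy between the minima at the two ends of the path at ωB97M-V/def2-TZVP//B3LYP-D3(BJ)/def2-SVP in the gas phase.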